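`C[C:5](=O)[N:4](O)[C:3](O)=[O:6]>>C[C:5](=O)[O:6]/[C:3](O)=[N:4]/O` shows an acetyl group passing from nitrogen to oxygen. The reactant is an N-hydroxy carbamic acid whose nitrogen also carries the acetyl group; in the product the acetyl group is bound as an ester to the oxygen that was the carbamic carbonyl oxygen, next to a carbon-nitrogen double bond. C5-O6 forms and N4-C5 breaks, and the reacting atoms make a ring of four atoms at the transition state.

Atom by atom, the IAO charge, at B3LYP-D3(BJ)/def2-SVP, in e at the reactant end of the path, then at the transition state, then at the product end: C5 0.44, 0.51, 0.53; N4 -0.08, -0.25, -0.24; C3 0.58, 0.56, 0.50; O6 -0.41, -0.44, -0.31. N4 is the nitrogen that bears the hydroxy group and stands between the acetyl carbon and the carboxyl carbon; on the way to the transition state N4 has become more negative by 0.17 e: the largest such shift among the labelled atoms. Summed without regard to sign, the charge on the labelled atoms is larger at the transition state than at either end of the path.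

Again reactant end, transition state, product end of the path: the Wiberg orders (IAO basis, at B3LYP-D3(BJ)/def2-SVP) of the bonds that change: C5-O6 0.01, 0.39, 0.95; N4-C5 1.04, 0.37, 0.01; N4-C3 0.99, 1.38, 1.69; C3-O6 1.79, 1.33, 1.02. C5 is the carbonyl carbon of the acetyl group, held by N4 in the reactant and by the oxygen O6 in the product; of the bonds that form or break, N4-C5, which breaks, has come furthest at the transition state, 65% of its change in bond order, and C5-O6, which forms, least, 41%. Over the bonds that form or break (C5-O6 and N4-C5), and not over those that only change their order, the synchronicity at the transition state comes to 0.77; at 1 all of them would have gone through the same share of their change in bond order. N4 keeps its bond to the carboxyl carbon C3, drawn single in the reactant and double in the product, while it parts from the acetyl carbon. The Wiberg orders of an atom's own changing bonds, summed at the reactant end of the path, then at the transition state, then at the product end: N4 (N4-C5 and N4-C3): 2.03, 1.75, 1.70, with a value at the transition state that is neither its lowest nor its highest by as much as 0.10. For the passage of the acetyl group from N4 to O6 through the ring of four atoms, the calculation gives a 33.1 kcal/mol barrier in electronic energy above the minimum at the reactant end of the path at ωB97M-V/def2-TZVP//B3LYP-D3(BJ)/def2-SVP in the gas phase.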